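Let's start with the bonds, and here is the step you have to read: `C/[CH:1]=[CH:4]/[CH:5]=[CH:6]\[C:8](C(F)F)=[C:7]=O>>C[C@@H:1]1[CH:4]=[CH:5][CH:6]=[C:8](C(F)F)[C:7]1=O`. C7-C1 forms: the ketene carbon C7 takes hold of C1, the chain end that bears the methyl group. Nothing has to be broken outright, but the drawn double bonds have to move. C4-C1 drops to a single bond. C5-C4 rises to a double bond. C6-C5 drops to a single bond. C8-C6 rises to a double bond. C7-C8 drops to a single bond. What happens to the oxygen on C7? It stays double-bonded to C7 in both drawings, and it ends up as a ketone oxygen on the ring. The difluoromethyl group stays on C8 from start to finish, and the methyl group stays on C1, which becomes a saturated ring carbon carrying one hydrogen. The product as drawn holds a six-membered ring.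

The step drawn here, read from left to right, is a six-electron ring closure of a dienylketene to a cyclohexa-2,4-dienone.

Now, what do you want to know about this step? How high is its barrier? And when somebody quotes the barrier, which number do they mean, given that one saddle point can be quoted in several ways? Before we touch an energy, we fix the convention. What follows is electronic energy at ωB97M-V/def2-TZVP on geometries from B3LYP-D3(BJ)/def2-SVP in the gas phase wherever nothing else is named, with each barrier counted from the reactant at its lowest located minimum.

With that in place, the ring closure comes out with a barrier of 10.8 kcal/mol in electronic energy above the reactant at its lowest located minimum at ωB97M-V/def2-TZVP//B3LYP-D3(BJ)/def2-SVP in the gas phase.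

Now keep every structure exactly where it is and change one thing, the level at which the energy is evaluated. What becomes of the same saddle point? With the saddle point and the minima on both sides kept as optimised at B3LYP-D3(BJ)/def2-SVP, the barrier in electronic energy above the reactant at its lowest located minimum in the gas phase comes to 8.7 kcal/mol at B3LYP-D3(BJ)/def2-SVP, 11.1 kcal/mol at B3LYP/6-31G(d), 10.8 kcal/mol at M06-2X/6-31G(d), 8.0 kcal/mol at PBE0-D3(BJ)/def2-TZVP and 10.8 kcal/mol at ωB97M-V/def2-TZVP.

You can also read these numbers against the level that produced the geometries. Take them one at a time. In electronic energy in the gas phase, the change from B3LYP-D3(BJ)/def2-SVP to B3LYP/6-31G(d)//B3LYP-D3(BJ)/def2-SVP raises the barrier, counted from the reactant at its lowest located minimum, by 2.4 kcal/mol. Next to it, in electronic energy in the gas phase, the change from B3LYP-D3(BJ)/def2-SVP to M06-2X/6-31G(d)//B3LYP-D3(BJ)/def2-SVP raises the barrier, counted from the reactant at its lowest located minimum, by 2.1 kcal/mol. And in the remaining comparison, in electronic energy in the gas phase, the change from B3LYP-D3(BJ)/def2-SVP to PBE0-D3(BJ)/def2-TZVP//B3LYP-D3(BJ)/def2-SVP moves the barrier, counted from the reactant at its lowest located minimum, by 0.7 kcal/mol, which counts as about the same.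

Where does the step lead, once the ring has closed? The calculation finds a reaction energy of -26.3 kcal/mol in electronic energy between the minima at the two ends of the path at B3LYP-D3(BJ)/def2-SVP in the gas phase. The step has a reaction energy of -26.8 kcal/mol in electronic energy between the minima at the two ends of the path at ωB97M-V/def2-TZVP//B3LYP-D3(BJ)/def2-SVP in the gas phase.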